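Here is the chloro member as drawn: `Cl[C:3]1=[CH:8]C[CH:9]=[CH:4]1.c1coc(C[CH:5]=[O:7])n1>>Cl[C:3]1=[CH:4][C@H:9]2C[C@@H:8]1[O:7][C@H:5]2Cc1ncco1`. The diene is the five-membered ring `Cl[C:3]1=[CH:8]C[CH:9]=[CH:4]1`, with one double bond between C3 and C8 and the other between C4 and C9. Its partner is the aldehyde `[O:7]=[CH:5]Cc1ncco1`, which carries an oxazole ring on its side chain. Two bonds must form, C9-C5 and C8-O7, and the aldehyde carbon C5 joins one end of the diene while its oxygen O7 joins the other. C5-O7 drops to a single bond. In the ring, C3-C8 and C9-C4 each drop to a single bond, and C4-C3 rises to a double bond.

The one change sits on C3. The other member, `COC(=O)[C:3]1=[CH:8]C[CH:9]=[CH:4]1`, has a methoxycarbonyl group there in place of chlorine. C3 takes on no new partner, but it stands right next to C8, which does.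

Which way should that one change push the barrier? The forecaster reasoned that the diene would attack the aldehyde carbon as a nucleophile. It reasoned that positive character would build over C8, C3 and C4. The ester group should pull electrons away from the diene and push the barrier up. The forecaster thought that chlorine would give a lone pair to the diene and help that positive character, but it was probably mistaken about the help, since chlorine sits on the middle carbon of that allyl unit and the charge would lie mainly on the ends, C8 and C4. The forecaster concluded that the chloro member would have the lower barrier, and it guessed a size for the gap.

The level is ωB97M-V/def2-TZVP//B3LYP-D3(BJ)/def2-SVP in the gas phase, the energies are given in electronic energy and a barrier is counted from the separated molecules, unless something else is named. The blind forecast that the chloro member would have the lower barrier does not hold: the barrier in electronic energy above the separated molecules at ωB97M-V/def2-TZVP//B3LYP-D3(BJ)/def2-SVP in the gas phase for the methoxycarbonyl member, 17.0 kcal/mol, is lower than that for the chloro member, 18.1 kcal/mol. Concerning the size, the blind forecast of 2.5 kcal/mol for the gap by which the chloro member would lie below the other, both barriers taken in electronic energy above the separated molecules at ωB97M-V/def2-TZVP//B3LYP-D3(BJ)/def2-SVP in the gas phase, came out 3.6 kcal/mol too large. Going from one group to the other in the calculation, the barrier in electronic energy above the separated molecules at ωB97M-V/def2-TZVP//B3LYP-D3(BJ)/def2-SVP in the gas phase of the chloro member lies 1.1 kcal/mol above that of the methoxycarbonyl member.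

Now the two transition states, one bond at a time. In each, the reacting atoms form a ring of six atoms, and the arrangement is endo. C8 stands beside the group on C3. The bond to look at next is C8-O7. C8-O7 at the transition state of the chloro member, 2.07 Å, is longer than that bond at the transition state of the methoxycarbonyl member, 2.02 Å. The other new bond, C9-C5, closes at C9, two bonds away from C3. The optimised structures have C9-C5 measuring 1.96 Å at the transition state of the chloro member and C9-C5 measuring 1.99 Å at the transition state of the methoxycarbonyl member.

How far has each bond come? The bond orders are of Wiberg's kind, in the IAO basis, at B3LYP-D3(BJ)/def2-SVP. Looking inside the chloro member, at the transition state of the chloro member, C9-C5 is further along than C8-O7. Across the pair, the two members are about the same in the share of its change in bond order that C9-C5 has made and the share of its change in bond order that C8-O7 has made, all at the transition state. The transition state is central in both members.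

The step ends at the two products, `ClC1=C[C@H]2C[C@@H]1O[C@H]2Cc1ncco1` and `COC(=O)C1=C[C@H]2C[C@@H]1O[C@H]2Cc1ncco1`. The reaction energy in electronic energy between the separate, relaxed molecules of the two sides at ωB97M-V/def2-TZVP//B3LYP-D3(BJ)/def2-SVP in the gas phase for the methoxycarbonyl member, -14.0 kcal/mol, and that for the chloro member, -14.7 kcal/mol, are about the same. Finally, from the method used for the geometries, the barrier in electronic energy above the separated molecules at B3LYP-D3(BJ)/def2-SVP in the gas phase for the methoxycarbonyl member, 12.3 kcal/mol, is lower than that for the chloro member, 14.1 kcal/mol.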